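`O=[N+]([O-])c1ccc(C[C:2]#[CH:3])cc1.C[BH:6]C`

C2-B6 and C3-H6 have to be made and B6-H6 has to be broken in the reaction as drawn: `O=[N+]([O-])c1ccc(C[C:2]#[CH:3])cc1.C[BH:6]C>>C[B:6](C)[C:2](Cc1ccc([N+](=O)[O-])cc1)=[CH2:3]`. The step drawn here, read from left to right, is a hydroboration of an alkyne by a free monomeric borane, boron and hydrogen adding to one side over four centres.

The left side holds two molecules. One is a terminal alkyne: C3 carries one hydrogen and a triple bond to C2, and C2 carries a methylene group. That methylene group joins the alkyne to a six-membered benzene ring, and the ring has a nitro group at the position para to the methylene, drawn with a positive nitrogen and a negative oxygen. The other molecule is dimethylborane, in which B6 carries two methyl groups and H6, three neighbours in all. On the right side stands one molecule, an alkenylborane. The new bond C2-B6 places boron on the inner alkyne carbon, the one bearing the methylene group. B6-H6 is lost, and H6 passes from B6 to C3, where the new bond C3-H6 stands. C2-C3, a triple bond on the left, is drawn as a double bond on the right. In the product, C2 has three neighbours: B6, C3 and the methylene carbon. C3 is a methylene end with two hydrogens, the former H6 and the hydrogen it carried in the alkyne. B6 carries C2 in the place of H6, beside its two methyl groups.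

By reaction energy is meant the difference between the separate, relaxed molecules of the two sides; electronic energies in the gas phase are used throughout; both levels are run on one set of geometries, from B3LYP-D3(BJ)/def2-SVP. This step's reaction energy reads -48.3 kcal/mol at M06-2X/def2-TZVP and -50.4 kcal/mol at ωB97M-V/def2-TZVP: the reaction energy shifts by -2.1 kcal/mol. Among the 155 steps counted for this class, the median shift is -1.9 kcal/mol, with eight of ten between -2.3 kcal/mol and -1.5 kcal/mol; this step, one of those counted, lies inside that span. With a further step of this class in hand, its reaction energy at M06-2X/def2-TZVP less 1.9 kcal/mol stands for the one at ωB97M-V/def2-TZVP, with a margin of 0.4 kcal/mol, that span's farthest reach from its median; that margin is on the change of level alone. This step by the rule: -48.3 kcal/mol less 1.9 kcal/mol comes to -50.2 kcal/mol, where ωB97M-V/def2-TZVP gives -50.4 kcal/mol, a gap of 0.2 kcal/mol, inside the margin; without the median shift the two values lie 2.1 kcal/mol apart.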